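Start with what is drawn: `CCOC(=O)[C:2](=[O:6])[CH2:4][SiH:1](C)C>>CCOC(=O)[C:2]([O:6][SiH:1](C)C)=[CH2:4]`. Si1 carries two methyl groups and a hydrogen, and it is bonded to the methylene carbon C4. C4 is joined to the ketone carbon C2, which holds the carbonyl oxygen O6. On its other side C2 bears the ethyl ester group. To the right of the arrow, Si1 sits on O6 and C4 is a methylene end.

The step drawn here, read from left to right, is a 1,3-shift of a silyl group from carbon to oxygen.

What has to change? The Si1-O6 bond forms, the Si1-C4 bond breaks, C4-C2 rises to a double bond and C2-O6 drops to a single bond.

What should that exchange be worth? From the structures one would expect a gain from trading a silicon-carbon bond for a stronger silicon-oxygen bond. The forecaster reasoned that giving up the carbonyl double bond for a carbon-carbon double bond would offset part of that gain. The forecaster argued that conjugation with the ester group should make the product more stable. The forecaster judged the starting material to be somewhat destabilized by its two adjacent carbonyl groups. The forecaster concluded that the step would run downhill.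

And what should the climb cost? The forecaster pictured silicon bonded partly to both C4 and O6 at the saddle point. The forecaster reasoned that C4 would take on carbanion character there. The neighbouring ester group was expected to spread that negative charge and ease the cost, but the premise is mistaken: a charge on C4 can spread by resonance onto O6, not into the ester on C2. The forecaster thought that silicon would migrate readily.

A barrier is a number only once its terms are fixed. What follows is electronic energy at ωB97M-V/def2-TZVP on geometries from B3LYP-D3(BJ)/def2-SVP in the gas phase wherever nothing else is named, with each barrier counted from the reactant at its lowest located minimum.

How high is the saddle point on those terms? The calculation arrives at a 32.3 kcal/mol barrier in electronic energy above the reactant at its lowest located minimum at ωB97M-V/def2-TZVP//B3LYP-D3(BJ)/def2-SVP in the gas phase. Concerning the height of that climb, the blind forecast of 28.0 kcal/mol for the barrier in electronic energy above the reactant at its lowest located minimum at ωB97M-V/def2-TZVP//B3LYP-D3(BJ)/def2-SVP in the gas phase lies 4.3 kcal/mol under the calculated value.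

Does the answer depend on the method? The same geometries can be taken through other levels. On the geometries optimised at B3LYP-D3(BJ)/def2-SVP, the saddle point's and those of the minima on both sides, the barrier in electronic energy above the reactant at its lowest located minimum in the gas phase comes to 35.8 kcal/mol at B3LYP-D3(BJ)/def2-SVP, 33.7 kcal/mol at B3LYP/6-31G(d), 35.4 kcal/mol at B3LYP-D3(BJ)/6-31G(d) and 32.3 kcal/mol at ωB97M-V/def2-TZVP. Which way does each check move the figure? Going from B3LYP-D3(BJ)/def2-SVP to B3LYP/6-31G(d)//B3LYP-D3(BJ)/def2-SVP, in electronic energy in the gas phase, lowers the barrier, counted from the reactant at its lowest located minimum, by 2.1 kcal/mol. In the second check, going from B3LYP-D3(BJ)/def2-SVP to B3LYP-D3(BJ)/6-31G(d)//B3LYP-D3(BJ)/def2-SVP, in electronic energy in the gas phase, moves the barrier, counted from the reactant at its lowest located minimum, by 0.4 kcal/mol, which counts as about the same.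

What does a surrounding medium do to the climb? Going from the gas phase to a conductor-like polarizable continuum model of acetonitrile at B3LYP-D3(BJ)/def2-SVP, in electronic energy, moves the barrier, counted from the reactant at its lowest located minimum, by 0.4 kcal/mol, which counts as about the same. A second treatment of that medium comes next, and going from the gas phase to the SMD (solvation model based on density) continuum model of acetonitrile at B3LYP-D3(BJ)/def2-SVP, in electronic energy, moves the barrier, counted from the reactant at its lowest located minimum, by 0.6 kcal/mol, which counts as about the same. Then a different medium, in its two models: going from the gas phase to a conductor-like polarizable continuum model of toluene at B3LYP-D3(BJ)/def2-SVP, in electronic energy, moves the barrier, counted from the reactant at its lowest located minimum, by 0.2 kcal/mol, which counts as about the same, and going from the gas phase to the SMD (solvation model based on density) continuum model of toluene at B3LYP-D3(BJ)/def2-SVP, in electronic energy, moves the barrier, counted from the reactant at its lowest located minimum, by 0.6 kcal/mol, which counts as about the same.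

Where does the step lead? The step shows a reaction energy of -12.0 kcal/mol in electronic energy between the minima at the two ends of the path at ωB97M-V/def2-TZVP//B3LYP-D3(BJ)/def2-SVP in the gas phase. The path carries a reaction energy of -11.0 kcal/mol in electronic energy between the minima at the two ends of the path at B3LYP-D3(BJ)/def2-SVP in the gas phase. The two sides show a reaction energy of -13.7 kcal/mol in electronic energy between the separate, relaxed molecules of the two sides at ωB97M-V/def2-TZVP//B3LYP-D3(BJ)/def2-SVP in the gas phase. The blind forecast of -18.0 kcal/mol for the reaction energy in electronic energy between the separate, relaxed molecules of the two sides at ωB97M-V/def2-TZVP//B3LYP-D3(BJ)/def2-SVP in the gas phase lies 4.3 kcal/mol under the calculated value.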